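`Fc1ccc([NH2+:6][BH3-:7])cc1.COC[N:5]=[CH2:4]>>Fc1ccc([NH:6][BH2:7])cc1.COC[NH:5][CH3:4]`

`COC(=O)C[NH2+:6][BH3-:7].COC[N:5]=[CH2:4]>>COC(=O)C[NH:6][BH2:7].COC[NH:5][CH3:4]`

The two reactions drawn here belong to one class: read from left to right, each is a transfer of two hydrogens from an amine borane to an imine.

One change between the two drawings: the group on N6. The 4-fluorophenyl member has an aryl ring bonded straight to N6 through a ring carbon, with fluorine on the ring carbon para to it. The (methoxycarbonyl)methyl member has a methylene carbon on N6, and that carbon carries the ester group. Each amine borane has N6 bonded to B7, with a formal plus on N6 and a formal minus on B7. N6 carries H6 and one further hydrogen; B7 carries H7 and two further hydrogens. The imine partner is the same in both: C4 is a methylene end double-bonded to N5, and N5 carries a methoxymethyl group. Two bonds form, H6-N5 and H7-C4. Two break, H6-N6 and B7-H7, so the changed group sits directly on an atom with a breaking bond. C4-N5 drops to a single bond. On one side the product is a neutral aminoborane, with N6 still bonded to B7, one hydrogen on N6 and two on B7. On the other it is a neutral secondary amine: N5 holds the former H6, and C4 is now a methyl group that includes H7.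

Which barrier is the lower is said only for gaps over 1.0 kcal/mol; the geometries come from B3LYP-D3(BJ)/def2-SVP for both levels; both members' barriers are counted from the separated molecules; every barrier below is an electronic energy in the gas phase.

For the 4-fluorophenyl member the barrier at M06-2X/def2-TZVP is 9.2 kcal/mol, for the (methoxycarbonyl)methyl member it is 11.7 kcal/mol, a gap of 2.5 kcal/mol with the 4-fluorophenyl member as the lower.

At ωB97M-V/def2-TZVP the calculation gives 10.2 kcal/mol for the 4-fluorophenyl member and 12.8 kcal/mol for the (methoxycarbonyl)methyl member; the gap is 2.6 kcal/mol, and the lower barrier is the 4-fluorophenyl member's.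

From M06-2X/def2-TZVP to ωB97M-V/def2-TZVP the 4-fluorophenyl member's barrier moves by +1.0 kcal/mol and the (methoxycarbonyl)methyl member's by +1.1 kcal/mol: the gap (the (methoxycarbonyl)methyl member's barrier less the 4-fluorophenyl member's) goes from +2.5 kcal/mol to +2.6 kcal/mol and so moves by 0.1 kcal/mol.

For the 149 pairs counted in this class, which 124 reactions make up, barriers move by 1.8 kcal/mol in the median, gaps by 0.2 kcal/mol, each taken without its sign; in eight of ten pairs the gap moves by 0.5 kcal/mol at most; of the 92 pairs with a called gap at M06-2X/def2-TZVP the order is the same at ωB97M-V/def2-TZVP for 84, the other way round for none and too close to call for 8; this pair is among those counted.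

If a further pair of this class is in question, take the gap at M06-2X/def2-TZVP as the estimate of the gap at ωB97M-V/def2-TZVP, usually to within 0.5 kcal/mol; a barrier by itself moves by 1.8 kcal/mol in the median, at least twice as far as a gap (0.2 kcal/mol); how true either level is lies outside these numbers.

This pair's gap moves by 0.1 kcal/mol, within the allowance of 0.5 kcal/mol; the order of the two holds, with the 4-fluorophenyl member the lower at M06-2X/def2-TZVP as at ωB97M-V/def2-TZVP.

How often such an estimate holds was counted on some computed cases of the class; for further cases it may hold less often.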